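`CCO[C:2]1=[CH:1][C@@H:5]2O[C@H:8]1[CH:9]=[CH:7]2>>CCO[C:2]#[CH:1].o1[cH:5][cH:7][cH:9][cH:8]1`

`F[C:2]1=[CH:1][C@H:5]2O[C@@H:8]1[CH:9]=[CH:7]2>>F[C:2]#[CH:1].o1[cH:5][cH:7][cH:9][cH:8]1`

Read from left to right, both reactions drawn here are of one class: each is a retro-Diels-Alder loss of an alkyne from a 7-oxanorbornadiene to a furan.

The ethoxy member and the fluoro member share one bicyclic frame and one set of bond changes. Each reactant contains a six-membered carbon ring with two double bonds, spanned by a single oxygen bridge. In the labels of the drawing, C5 and C8 are the bridgeheads that carry this oxygen. C5 is bonded to C1 and C7, and C8 to C2 and C9; one double bond joins C2 and C1, the other C7 and C9. Two bonds break, C5-C1 and C8-C2, and no bond forms between atoms that were apart. The two-carbon unit leaves as an alkyne, C2-C1 rising to a triple bond. In the remaining ring, C5-C7 and C9-C8 rise to double bonds and C7-C9 drops to a single bond, while the bridging oxygen keeps both of its bonds and becomes the ring oxygen of furan. The one group that is changed stands on C2, an atom that loses a bond: an ethoxy group, bound through its oxygen, in the ethoxy member, and a fluorine atom in the fluoro member. C1, the neighbouring alkene carbon, bears hydrogen in both. The ethoxy member gives ethoxyethyne and the fluoro member gives fluoroethyne, each with unsubstituted furan.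

No structure is optimised anew for either level: the geometries are those of B3LYP-D3(BJ)/def2-SVP; the two barriers have the same kind of zero: the reactant at its lowest located minimum; every barrier below is an electronic energy in the gas phase; a gap is called only where it is larger than 1.0 kcal/mol.

At M06-2X/def2-TZVP one finds a barrier of 44.3 kcal/mol for the ethoxy member and of 45.9 kcal/mol for the fluoro member; between the two lies a gap of 1.6 kcal/mol, the ethoxy member being the lower.

The barriers at ωB97M-V/def2-TZVP are 48.5 kcal/mol for the ethoxy member and 50.0 kcal/mol for the fluoro member: the ethoxy member has the lower barrier, by 1.5 kcal/mol.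

Between M06-2X/def2-TZVP and ωB97M-V/def2-TZVP the two barriers move by +4.2 kcal/mol (the ethoxy member) and +4.1 kcal/mol (the fluoro member); the gap, the fluoro member's barrier less the ethoxy member's, goes from +1.6 kcal/mol to +1.5 kcal/mol: a move of 0.1 kcal/mol.

Over 202 counted pairs, made of 157 reactions of this class, a single barrier moves by a median of 3.9 kcal/mol, the gap of a pair by a median of 0.2 kcal/mol, signs left aside; eight of ten gaps stay within 0.4 kcal/mol; the order that is called at M06-2X/def2-TZVP, in 83 pairs, stands at ωB97M-V/def2-TZVP in 77, is turned round in none and is too close to call in 6; this pair is one of those counted.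

If a further pair of this class is in question, carry the gap over from M06-2X/def2-TZVP to ωB97M-V/def2-TZVP unchanged and allow 0.4 kcal/mol, which covers eight cases of ten; against a gap's 0.2 kcal/mol, a barrier's own median move is 3.9 kcal/mol: twice as much or more; what is counted is what the change of level does to a pair's gap, not the error of either level.

With 0.1 kcal/mol, the move of this pair's gap lies within the allowance of 0.4 kcal/mol; the pair's order holds: the ethoxy member has the lower barrier at M06-2X/def2-TZVP and at ωB97M-V/def2-TZVP.

How often such an estimate holds was counted on some computed cases of the class; for further cases it may hold less often.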